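How far along its path does the saddle point of this step lie, how does that position go with the reaction energy within its class and from class to class, and does this step go with its class?

Start at the reactant end of the path, before any bond has started to change. There stands one neutral molecule, `C[C:5]1=[C:1](C2CCCC2)[CH2:8]O[CH2:4]1`. The reaction as drawn is `C[C:5]1=[C:1](C2CCCC2)[CH2:8]O[CH2:4]1>>C[c:5]1[c:1](C2CCCC2)[cH:8]o[cH:4]1.[H][H]`. The step drawn here, read from left to right, is a loss of dihydrogen from a five-membered ring (a 1,4-elimination across the ring).

The reactant holds a five-membered ring of four carbons and one oxygen: C5, C1, C8, the oxygen and C4, in that order around the ring. C1 and C5 are joined by the double bond of the drawing. C1 bears a cyclopentyl group and C5 a methyl group. C8 and C4 are the two ring carbons bonded to the oxygen, and each carries two hydrogens and no other substituent. H8 is one of the pair on C8, and H4 is one of the pair on C4. C8 stands next to the carbon with the cyclopentyl group, and C4 stands next to the carbon with the methyl group.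

Two products stand at the other end. One is `C[c:5]1[cH:4]o[cH:8][c:1]1C1CCCC1`, a furan with the same five ring atoms, in which C8 and C4 each carry one hydrogen, the cyclopentyl group stays on C1 and the methyl group stays on C5. The other is dihydrogen, `[H][H]`.

Two bonds break in this step, H8-C8 and C4-H4, and one new bond forms, H8-H4. The two hydrogens leave two different ring carbons and end up bonded to each other. On one side of the ring, C8 and C4 are separated by the oxygen alone; on the other side, C1 and C5 lie between them. In the drawn product C8-C1 rises to a double bond, C5-C4 rises to a double bond, and C1-C5 drops to a single bond. The oxygen stays bonded to C8 and C4, the ring stays whole with its five atoms, and the second hydrogens on C8 and C4 stay where they are. The cyclopentyl group and the methyl group have no bond drawn as changing.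

Counted from the minimum at the reactant end of the path, the energies are electronic, at B3LYP-D3(BJ)/def2-SVP in the gas phase; how far a bond has come is measured by the share made of its change in Wiberg bond order from end to end of the path. This step's barrier is 51.8 kcal/mol and its reaction energy +12.8 kcal/mol. The saddle point has H8-H4 at 1.05 Å (bond order 0.43), H8-C8 at 1.52 Å (bond order 0.46) and C4-H4 at 1.52 Å (bond order 0.46). The 189 steps of its class, computed alike, have a median of 47% for how far the three forming and breaking bonds have come at the saddle point, and eight of ten lie between 45% and 55%; here it is 48% on the mean: this step lies inside that span. These steps split at their median reaction energy, +10.5 kcal/mol: the less uphill half has its saddle points at a median of 45%, the other half at 48%: in this class the bonds have come less far at the saddle points of the less uphill steps; this step is of the more uphill half. Taken class by class, 167 classes computed alike: the classes' saddle points lie at a median of 26% in the third with the most downhill median reaction energies (-107.9 kcal/mol to -35.0 kcal/mol), 39% in the middle third, 51% in the third at the uphill end (-7.8 kcal/mol to +38.4 kcal/mol); this step's class, at +10.5 kcal/mol, belongs to the last third; for related steps textbooks know this direction, the more downhill the earlier the saddle point, as the Hammond postulate. Eight of ten or more of the steps of this step's class keep within 8 points of its median; allow for as much on a next step of the class; less far the less uphill that next step is.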